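The forecaster in this case had the structures, the bonds that change, the level, the medium and the question asked. No energy, length, bond order or charge of the calculation was before it, and the discussion below concerns this single step. The reaction as drawn is `Fc1cc(F)cc(-[c:4]2[cH:12][cH:2]c[c:11]([O:9][CH2:10][CH:3]=[CH2:5])[cH:1]2)c1>>Fc1cc(F)cc([C:4]2=[CH:12][CH:2]=C[C:11](=[O:9])[C@H:1]2[CH2:5][CH:3]=[CH2:10])c1`. As drawn, from left to right, this step is a Claisen-type [3,3]-sigmatropic rearrangement of an allyl vinyl or allyl aryl ether, sulfide or amine.

The drawing settles a good deal. In the reactant, O9 stands on C11 of a six-membered carbon ring and carries an allyl chain running through C10 and C3 to C5, with the double bond of the chain between C3 and C5. C1 is the ring carbon between C11 and C4, and C4 bears the difluorophenyl group. As drawn, C1-C5 forms and O9-C10 breaks. C11-O9 rises to a double bond, C10-C3 rises to a double bond and C3-C5 drops to a single bond. In the ring, C1-C11 and C4-C1 drop to single bonds. The product therefore has a carbonyl group at C11 and a new allyl group on C1, which keeps its hydrogen.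

The drawing gives no height and no distance, so these had to be estimated. The forecaster reasoned that the difluorophenyl group on C4 would have a weak electronic effect, with its fluorines remote from the reacting atoms. It expected the barrier to stand close to that of a plain allyl phenyl ether. The forecaster judged that the main cost would be the breaking up of the benzene ring, only partly repaid at the saddle point by a carbonyl group still incomplete there. It reasoned that the aryl group next to C1 would press somewhat on the forming bond, and that this would nudge its estimate upward.

For the distances, the forecaster expected the breaking bond to have moved further than the forming bond. It reasoned that a carbon-oxygen bond should stretch easily, and that the ring should resist pyramidalization at C1. The forecaster pictured a saddle point that would be product-like in its bond reorganization and reactant-like in keeping the ring planar, and it concluded that the transition state would be central.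

The calculation can now speak to each of these items, beginning with the height. As a convention, barriers are counted from the minimum at the reactant end of the path; unless something else is named they are given in electronic energy, in the gas phase, at PBE0-D3(BJ)/def2-TZVP//B3LYP-D3(BJ)/def2-SVP. The climb from the ether comes out as a 34.4 kcal/mol barrier in electronic energy above the minimum at the reactant end of the path at PBE0-D3(BJ)/def2-TZVP//B3LYP-D3(BJ)/def2-SVP in the gas phase. The blind forecast of 31.0 kcal/mol for the barrier in electronic energy above the minimum at the reactant end of the path at PBE0-D3(BJ)/def2-TZVP//B3LYP-D3(BJ)/def2-SVP in the gas phase was 3.4 kcal/mol too low. The dienone at the other end of the path stands at a 10.4 kcal/mol reaction energy in electronic energy between the minima at the two ends of the path at PBE0-D3(BJ)/def2-TZVP//B3LYP-D3(BJ)/def2-SVP in the gas phase.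

The saddle point connecting the two has a single imaginary frequency of 379i cm-1, and its ring of six atoms, C1, C11, O9, C10, C3 and C5, is a chair. C1-C5 makes up 49% of the stretching of the two forming and breaking bonds in the imaginary mode, and O9-C10 makes up 51% of the stretching of the two forming and breaking bonds in the imaginary mode. The path has a single stage.

Next come the two distances. For the forming bond, the product holds a C1-C5 distance of 1.57 Å at the product end of the path, and the saddle point holds a C1-C5 distance of 2.20 Å at the transition state. The forecast of 2.22 Å for C1-C5 was 0.02 Å too long, which counts as a hit. The breaking bond starts from an O9-C10 distance of 1.42 Å at the reactant end of the path and reaches an O9-C10 distance of 2.12 Å at the transition state. The forecast of 1.92 Å for O9-C10 was 0.20 Å too short.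

Two further measures need a definition: charges are IAO charges and bond orders are Wiberg bond orders in the IAO basis, at B3LYP-D3(BJ)/def2-SVP. The oxygen carries a charge of -0.33 e on O9 at the reactant end of the path and a charge of -0.45 e on O9 at the transition state. The allyl carbon attached to it carries a charge of -0.04 e on C10 at the reactant end of the path and a charge of -0.15 e on C10 at the transition state. Within the chain and at the oxygen, the saddle point has C11-O9 with a bond order of 1.44, C10-C3 with a bond order of 1.51 and C3-C5 with a bond order of 1.43. The ring bonds at the same point include C1-C11 with a bond order of 1.18, C4-C1 with a bond order of 1.23 and C12-C4 with a bond order of 1.51.

How far have the two reacting bonds come? C1-C5 has made 40% of its change in bond order, and O9-C10 has made 69% of its change in bond order. On average the two forming and breaking bonds stand at 54% of their change in bond order, and the step has a synchronicity of 0.73 at the transition state. O9-C10 is further along than C1-C5 at the transition state. On the position of the saddle point along the path, the blind forecast that the transition state would be central holds: this is a central transition state.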